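Notes to self, for when I come back to this one. The ring `COC(=O)[c:3]1[n:10][n:5][cH:11][n:9][n:2]1` has six members, four nitrogens and two carbons. C3 carries the ester group, C11 carries a hydrogen, and each of these carbons sits between two nitrogens: C3 between N2 and N10, C11 between N5 and N9. The alkyne `CC[C:8]#[C:6]C` has an ethyl group on C8 and a methyl group on C6. So the two ring carbons differ by ester against hydrogen, and the two alkyne carbons differ by ethyl against methyl.

The step as drawn: `COC(=O)[c:3]1[n:10][n:5][cH:11][n:9][n:2]1.CC[C:8]#[C:6]C>>CC[C:8]1=[C:6](C)[C@@H:11]2[N:5]=[N:10][C@@:3]1(C(=O)OC)[N:2]=[N:9]2`.

The step drawn here, read from left to right, is a Diels-Alder reaction of an azine with an alkyne.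

Two bonds form, C3-C8 and C11-C6. The drawing pairs the ester-bearing carbon with the ethyl-bearing carbon, and the hydrogen-bearing carbon with the methyl-bearing carbon. On the right side, C3 and C11 are linked by three bridges: through C8 and C6, through N10 and N5, and through N2 and N9. C8-C6 is drawn triple in the alkyne and double on the right. N2-N9 and N10-N5 are each drawn double on the right, while C3-N2, C3-N10, N9-C11 and N5-C11 are drawn single there. C3 now has four neighbours, namely N2, N10, C8 and the ester carbon. C11 has N5, N9, C6 and its hydrogen. Every atom of both partners stays in the drawn product.

Conventions for these notes: unless the sentence names something else, read every energy as electronic energy at B3LYP-D3(BJ)/def2-SVP in the gas phase and every barrier as measured from the complex of the two partners. Also, the bond orders are of Wiberg's kind, in the IAO basis. The path has a single stage.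

How far apart do C3 and C8, and C11 and C6, stand at a point on the climb? 25% of the way along the stretch of the path in which the bonds change, the electronic energy at B3LYP-D3(BJ)/def2-SVP in the gas phase lies 19.5 kcal/mol above the complex of the two partners; C3-C8 measures 2.49 Å (bond order 0.13), C11-C6 measures 2.35 Å (0.16).

Where does the transition state lie? 42% of the stretch of the path in which the bonds change lies before the transition state. Judged by how far the bond changes have come at the transition state, 30% on average (under 40% early, over 60% late), the transition state is early; the per cent of the stretch says where it lies on the way, which is another measure.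

How high is that saddle point? The calculation gives a 22.1 kcal/mol barrier at B3LYP-D3(BJ)/def2-SVP in the gas phase, in electronic energy, above the complex of the two partners. Next to it stands a 23.3 kcal/mol barrier at ωB97M-V/def2-TZVP//B3LYP-D3(BJ)/def2-SVP in the gas phase, in electronic energy, above the complex of the two partners.

And what do C3-C8 and C11-C6 look like beyond the saddle point? 48% of the way along the stretch of the path in which the bonds change, the electronic energy at B3LYP-D3(BJ)/def2-SVP in the gas phase lies 21.5 kcal/mol above the complex of the two partners; C3-C8 measures 2.26 Å (bond order 0.33), C11-C6 measures 2.03 Å (0.44).

From the point at 48% of that stretch the energy has 46.5 kcal/mol yet to fall to the minimum at the product end of the path. The step as a whole has a -25.0 kcal/mol reaction energy at B3LYP-D3(BJ)/def2-SVP in the gas phase, in electronic energy, between the minima at the two ends of the path.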